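`C/[N+:4]([CH2-:6])=[CH:3]/[C:2](C)=O.FC(F)(F)[CH:5]=[CH2:7]`

Nothing has to be broken outright in this drawing; what has to be made is two new bonds, C3-C5 and C6-C7. C5-C7 and C3-N4 each drop to a single bond. Start with the first partner, `C/[N+:4]([CH2-:6])=[CH:3]/[C:2](C)=O`. Nitrogen N4 carries a methyl group and a formal positive charge, and it is joined to the methylene end C6, which carries the formal negative charge, and by a double bond to C3. C3 in turn holds the acetyl group, bonded through its carbonyl carbon C2. The second partner, `FC(F)(F)[CH:5]=[CH2:7]`, is an alkene: C5 holds the trifluoromethyl group and C7 is a bare methylene end. Reading the labels across the arrow, C3 ends up joined to C5 and C6 ends up joined to C7, so both alkene carbons are tied into a ring. Each new bond joins one end of the three-atom stretch C3, N4, C6 to an alkene carbon. What comes out is `C[N:4]1[CH2:6][CH2:7][C@@H:5](C(F)(F)F)[C@H:3]1[C:2](C)=O`. That molecule has a five-membered ring made of one nitrogen and four carbons, with the methyl group on the nitrogen and the acetyl and trifluoromethyl groups on neighbouring ring carbons.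

The step drawn here, read from left to right, is a 1,3-dipolar cycloaddition of an azomethine ylide to an alkene.

The transition state in this calculation is the exo one, with the acetyl carbonyl group s-cis to the C3-N4 double bond. That leaves the questions worth asking. How high is the climb? Where on the path does the transition state lie? How many stages does the path have? And where does each new bond reach the middle of its change?

A note on the numbers: unless something else is named, an energy here is an electronic energy at B3LYP-D3(BJ)/def2-SVP in the gas phase, and a barrier is counted from the complex of the two partners. In the same way, the bond orders are of Wiberg's kind, in the IAO basis. At each point along the path I read two things for each new bond, its length and its bond order.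

Look at the two gaps across which the new bonds are made, and in the calculation at 26% of the stretch of the path in which the bonds change the electronic energy at B3LYP-D3(BJ)/def2-SVP in the gas phase is 6.2 kcal/mol above the complex of the two partners, with C3-C5 at 2.72 Å (bond order 0.12), C6-C7 at 2.49 Å (0.17).

Next comes the top of the climb. The transition state lies at 40% of the stretch of the path in which the bonds change, and judged by how far the bond changes have come, the transition state is early. The climb comes out as a barrier of 7.7 kcal/mol in electronic energy above the complex of the two partners at B3LYP-D3(BJ)/def2-SVP in the gas phase. Right beside it stands a barrier of 9.9 kcal/mol in electronic energy above the complex of the two partners at ωB97M-V/def2-TZVP//B3LYP-D3(BJ)/def2-SVP in the gas phase.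

Each new bond has its own mark on the same stretch of the path. C3-C5 reaches half of its change at 62% of the stretch of the path in which the bonds change, and C6-C7 reaches half of its change at 48% of that stretch. On the overall form of the profile, the path has a single stage.

Then read the same two gaps on the other side of the top, where at 97% of the stretch of the path in which the bonds change the electronic energy at B3LYP-D3(BJ)/def2-SVP in the gas phase is 31.5 kcal/mol below the complex of the two partners, with C3-C5 at 1.72 Å (bond order 0.87), C6-C7 at 1.57 Å (0.97). At 97% of that stretch the path is not yet at its end: the energy there lies 10.1 kcal/mol above the minimum at the product end of the path. The calculation finds a -41.6 kcal/mol reaction energy in electronic energy between the minima at the two ends of the path at B3LYP-D3(BJ)/def2-SVP in the gas phase.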